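In `COC(=O)C[N+:5](=[CH2:7])[O-:1]`, N5 carries the formal positive charge and O1 the formal negative one. N5 is double-bonded to the unsubstituted methylene end C7, and its third substituent is a methylene group carrying the methyl ester, which places the ester group one carbon away from N5. In `c1csc([C:2]#[CH:4])c1`, C2 bears the thiophene ring, attached through the ring carbon next to sulfur, and C4 is the terminal alkyne carbon with its hydrogen. The product as drawn is `COC(=O)C[N:5]1[CH2:7][C:2](c2cccs2)=[CH:4][O:1]1`. As drawn, from left to right, this step is a 1,3-dipolar cycloaddition of a nitrone to an alkyne. Two bonds form, C7-C2 and O1-C4, and the product contains a ring of five atoms: N5, C7, C2, C4 and O1. As drawn, C7-N5 drops to a single bond, and C2-C4 passes from triple to double.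

At the saddle point of this step the reacting atoms form a ring of five atoms. That saddle point and the minima on both sides were optimised at B3LYP-D3(BJ)/def2-SVP in gas phase, and each further level discussed here is a single point on those geometries. How high is the barrier at the geometry's own level? What does each further level give, and how far does each stand from that first number? Unless the sentence names something else, read every energy as electronic energy at B3LYP-D3(BJ)/def2-SVP in the gas phase and every barrier as measured from the separated molecules.

The optimisation level itself yields a barrier of 4.6 kcal/mol in electronic energy above the separated molecules at B3LYP-D3(BJ)/def2-SVP in the gas phase. The first single point, in the same basis set, gives a barrier of 14.5 kcal/mol in electronic energy above the separated molecules at B3LYP/def2-SVP//B3LYP-D3(BJ)/def2-SVP in the gas phase. A change of functional within that basis set brings a barrier of 7.7 kcal/mol in electronic energy above the separated molecules at ωB97X-D/def2-SVP//B3LYP-D3(BJ)/def2-SVP in the gas phase. With that functional kept and the basis set changed, the calculation arrives at a barrier of 10.9 kcal/mol in electronic energy above the separated molecules at ωB97X-D/6-311+G(d,p)//B3LYP-D3(BJ)/def2-SVP in the gas phase. Two levels sharing one basis set remain. The first of them returns a barrier of 10.4 kcal/mol in electronic energy above the separated molecules at ωB97M-V/def2-TZVP//B3LYP-D3(BJ)/def2-SVP in the gas phase. The second returns a barrier of 8.3 kcal/mol in electronic energy above the separated molecules at PBE0-D3(BJ)/def2-TZVP//B3LYP-D3(BJ)/def2-SVP in the gas phase.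

The same six levels also describe the energy between the two sides of the step. The optimisation level puts forward a -54.7 kcal/mol reaction energy in electronic energy between the separate, relaxed molecules of the two sides at B3LYP-D3(BJ)/def2-SVP in the gas phase. In the same order, the first single point brings a -45.3 kcal/mol reaction energy in electronic energy between the separate, relaxed molecules of the two sides at B3LYP/def2-SVP//B3LYP-D3(BJ)/def2-SVP in the gas phase. The next entry is a -59.1 kcal/mol reaction energy in electronic energy between the separate, relaxed molecules of the two sides at ωB97X-D/def2-SVP//B3LYP-D3(BJ)/def2-SVP in the gas phase. Its counterpart in the other basis set is a -52.1 kcal/mol reaction energy in electronic energy between the separate, relaxed molecules of the two sides at ωB97X-D/6-311+G(d,p)//B3LYP-D3(BJ)/def2-SVP in the gas phase. The calculation then gives a -53.7 kcal/mol reaction energy in electronic energy between the separate, relaxed molecules of the two sides at ωB97M-V/def2-TZVP//B3LYP-D3(BJ)/def2-SVP in the gas phase. The series closes with a -55.6 kcal/mol reaction energy in electronic energy between the separate, relaxed molecules of the two sides at PBE0-D3(BJ)/def2-TZVP//B3LYP-D3(BJ)/def2-SVP in the gas phase.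

Back at the saddle point, how far does each barrier stand from the one at the geometry's own level? Set against B3LYP-D3(BJ)/def2-SVP, B3LYP/def2-SVP//B3LYP-D3(BJ)/def2-SVP raises the barrier, counted from the separated molecules, by 9.9 kcal/mol; both barriers are in electronic energy in the gas phase. For the next level in the series, set against B3LYP-D3(BJ)/def2-SVP, ωB97X-D/def2-SVP//B3LYP-D3(BJ)/def2-SVP raises the barrier, counted from the separated molecules, by 3.1 kcal/mol; both barriers are in electronic energy in the gas phase. With the basis set changed, set against B3LYP-D3(BJ)/def2-SVP, ωB97X-D/6-311+G(d,p)//B3LYP-D3(BJ)/def2-SVP raises the barrier, counted from the separated molecules, by 6.3 kcal/mol; both barriers are in electronic energy in the gas phase. The two remaining levels take the same form. Set against B3LYP-D3(BJ)/def2-SVP, ωB97M-V/def2-TZVP//B3LYP-D3(BJ)/def2-SVP raises the barrier, counted from the separated molecules, by 5.8 kcal/mol; both barriers are in electronic energy in the gas phase. Finally, set against B3LYP-D3(BJ)/def2-SVP, PBE0-D3(BJ)/def2-TZVP//B3LYP-D3(BJ)/def2-SVP raises the barrier, counted from the separated molecules, by 3.7 kcal/mol; both barriers are in electronic energy in the gas phase.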